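Look at what is drawn before you think about energies. Here is the methoxymethyl member: `C[C:8]1=[N+:4]([O-:5])CCC1.COC[C:1]#[C:7]C>>COC[C:1]1=[C:7](C)[C@:8]2(C)CCC[N:4]2[O:5]1`. The cyclic nitrone `C[C:8]1=[N+:4]([O-:5])CCC1` has a methyl group on C8, and its oxygen O5 is bonded to N4. The alkyne `C[C:7]#[C:1]COC` has a methyl group on C7 and a methoxymethyl group on C1. The ethyl member uses the alkyne `C[C:7]#[C:1]CC` instead, with an ethyl group on C1 and the same nitrone. What must happen? Two bonds must form, C8-C7 and O5-C1, and the product `COC[C:1]1=[C:7](C)[C@:8]2(C)CCC[N:4]2[O:5]1` holds a new five-membered ring through C1, C7, C8, N4 and O5.

Where does the change sit? It sits directly on C1, an atom that takes on a new bond, and the ether oxygen stands one carbon away from C1.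

What would you guess from the drawing alone? The forecaster reasoned that an ethyl group would offer little to O5, which it pictured as the nucleophilic end of the dipole. The forecaster reasoned that the ether oxygen would draw electron density from C1 through the bonds. That pull should make C1 somewhat more electrophilic and should ease the formation of O5-C1. It should also lower the empty orbital of the alkyne a little. The forecaster judged that the two groups would be alike where they attach to C1. The forecaster expected the methoxymethyl member to have the lower barrier, and it guessed a figure for the gap.

Unless something else is named, barriers are counted from the separated molecules and given in electronic energy, in the gas phase, at ωB97M-V/def2-TZVP//B3LYP-D3(BJ)/def2-SVP. As for the order of the two members, the blind forecast that the methoxymethyl member would have the lower barrier holds: the barrier in electronic energy above the separated molecules at ωB97M-V/def2-TZVP//B3LYP-D3(BJ)/def2-SVP in the gas phase for the ethyl member, 16.3 kcal/mol, is higher than that for the methoxymethyl member, 14.4 kcal/mol. The blind forecast of 1.5 kcal/mol for the gap by which the methoxymethyl member would lie below the other, both barriers taken in electronic energy above the separated molecules at ωB97M-V/def2-TZVP//B3LYP-D3(BJ)/def2-SVP in the gas phase, came out 0.4 kcal/mol too small, which counts as a hit. The barrier in electronic energy above the separated molecules at ωB97M-V/def2-TZVP//B3LYP-D3(BJ)/def2-SVP in the gas phase of the methoxymethyl member lies 1.9 kcal/mol below that of the ethyl member.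

Now look at each transition state for yourself. The charges are IAO charges and the bond orders are of Wiberg's kind, in the IAO basis, at B3LYP-D3(BJ)/def2-SVP. Begin with O5-C1, the bond at the carbon that carries the varied group, then go to C8-C7, and after the bonds ask about the charges. The two members are about the same in the share of its change in bond order that C8-C7 has made, the share of its change in bond order that O5-C1 has made, the charge on C8, the charge on O5 and the charge on C7, all at the transition state. What about C1 itself? The charge on C1 at the transition state of the ethyl member, 0.01 e, is more positive than that at the transition state of the methoxymethyl member, -0.02 e.

Where on the path do these saddle points stand? The transition state is early in both members. And where does the step end? The reaction energy in electronic energy between the separate, relaxed molecules of the two sides at ωB97M-V/def2-TZVP//B3LYP-D3(BJ)/def2-SVP in the gas phase for the ethyl member, -46.5 kcal/mol, and that for the methoxymethyl member, -46.4 kcal/mol, are about the same. Here is one last comparison for you to weigh: the barrier in electronic energy above the separated molecules at B3LYP-D3(BJ)/def2-SVP in the gas phase for the ethyl member, 11.8 kcal/mol, is higher than that for the methoxymethyl member, 9.8 kcal/mol.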